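`CC(C)Cc1cc[n:6]cc1.[CH2:1]1[O:4][O:9]1`

Hydrogen atoms alone sit on the two ring carbons next to N6 in the pyridine `CC(C)Cc1cc[n:6]cc1`, and an isobutyl group stands on the ring carbon opposite N6. The dioxirane `[CH2:1]1[O:4][O:9]1` is a three-membered ring of one carbon and two oxygens. Its methylene carbon C1 carries two hydrogens and no further group, and it is bonded to both O4 and O9, which are also bonded to each other. The reaction as drawn is `CC(C)Cc1cc[n:6]cc1.[CH2:1]1[O:4][O:9]1>>CC(C)Cc1cc[n+:6]([O-:4])cc1.[CH2:1]=[O:9]`. As drawn, from left to right, this step is an oxidation of a pyridine at nitrogen to its N-oxide by a dioxirane. The nitrogen N6 and the oxygen O4 are the atoms that meet: the N6-O4 bond forms, linking the pyridine to one oxygen of the dioxirane. O4 gives up both of its former neighbours: the O4-O9 bond breaks, and the O4-C1 bond breaks as well. O9 remains bonded to C1 alone, and the O9-C1 bond rises to a double bond. New in `CC(C)Cc1cc[n+:6]([O-:4])cc1` is the oxygen on the ring nitrogen: N6 now bears a formal positive charge, and O4, bonded to N6 alone, a formal negative charge. The other product, `[CH2:1]=[O:9]`, is formaldehyde, with C1 as its carbon and O9 as its oxygen. The two barriers are taken from the separated molecules; one level serves throughout, B3LYP-D3(BJ)/def2-SVP, for geometries and harmonic frequencies too; free energies are for ideal gases at 1 atm each, 298.15 K; in this class two molecules meet at the saddle point. Zero-point energy, thermal enthalpy and entropy all change on the way up; the first two changes, and minus the temperature times the third, make the electronic barrier a free energy of activation. The correction of +10.3 kcal/mol carries this step's electronic barrier, 9.1 kcal/mol, to the barrier in free energy, 19.4 kcal/mol. The entropy term alone comes to +10.4 kcal/mol: at the saddle point two molecules move as one unit, and free motion has turned into vibration. 33 of this class's steps give a median correction of +11.9 kcal/mol; their middle four fifths span +9.9 kcal/mol to +12.5 kcal/mol; the step told here lies inside that range. On a further step of the class add 11.9 kcal/mol to the electronic barrier and keep a margin of 2.0 kcal/mol: that held in at least four of five counted steps. Checked on this step itself: 21.0 kcal/mol from the rule, 19.4 kcal/mol from the calculation, a distance of 1.6 kcal/mol, inside the margin.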